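On first sight of the structures the forecaster thought of a substitution at a carboxyl carbon with an alkyl fragment as the leaving group. Partner A is `C[NH:5]N`, which bears N5 and H5, and partner B is `C[CH2:7][C:4](=O)O`, which bears C4 and C7. N5 carries a methyl group, an amino group and H5, and C4 carries a carbonyl oxygen and a hydroxyl group and is joined to C7, the methylene carbon of an ethyl group. Two bonds break, N5-H5 and C7-C4, and two form, C4-N5 and C7-H5, and at the transition state the reacting atoms make a ring of four atoms.

The forecaster pictured N5 pushing its lone pair toward C4 and C7 leaving with H5 in the same motion. It reasoned that an alkyl fragment would leave poorly. It thought the carboxyl group would help only a little. It judged that the neighbouring amino group and the methyl group would add some push at N5 and change nothing essential. From these points the forecaster inferred a figure for the barrier. The forecaster assumed that the bonds gained would roughly repay the bonds lost. It concluded that the transition state should be central. H5 was thought to sit about midway between N5 and C7 and somewhat closer to N5. The forecaster guessed a distance for each of the two bonds to H5.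

Barriers are counted from the complex of the two partners; unless something else is named they are given in electronic energy, in the gas phase, at ωB97M-V/def2-TZVP//B3LYP-D3(BJ)/def2-SVP. For this exchange the calculation gives a barrier in electronic energy above the complex of the two partners at ωB97M-V/def2-TZVP//B3LYP-D3(BJ)/def2-SVP in the gas phase that comes to 77.8 kcal/mol. The blind forecast of 65.0 kcal/mol for the barrier in electronic energy above the complex of the two partners at ωB97M-V/def2-TZVP//B3LYP-D3(BJ)/def2-SVP in the gas phase lies 12.8 kcal/mol under the calculated value.

The saddle point behind that figure carries a single imaginary frequency of 1496i cm-1, and the path runs in one stage. Within the motion of that mode, of the stretching of the four forming and breaking bonds in the imaginary mode, C7-H5 makes up 65%, and of the stretching of the four forming and breaking bonds in the imaginary mode, N5-H5 makes up 33%. Among the frontier orbitals of the two separate partners, the gap from the HOMO of partner B to the LUMO of partner A at B3LYP-D3(BJ)/def2-SVP, 8.9 eV, is larger than the gap from the HOMO of partner A to the LUMO of partner B at B3LYP-D3(BJ)/def2-SVP, 6.3 eV.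

The geometry of the saddle point can now be taken bond by bond, beginning with the hydrogen in transit. Where H5 arrives, the path ends with C7-H5 measuring 1.10 Å at the product end of the path, while the optimised saddle point has C7-H5 measuring 1.57 Å at the transition state. The forecast of 1.45 Å for C7-H5 is 0.12 Å shorter than the calculated value. The bond that H5 leaves starts from N5-H5 measuring 1.02 Å at the reactant end of the path, and the saddle point has N5-H5 measuring 1.18 Å at the transition state. The forecast of 1.35 Å for N5-H5 is 0.17 Å longer than the calculated value. Along the path N5-H5 and C7-H5 change together.

The two bonds between heavy atoms complete the ring. The carbon-carbon bond C7-C4 starts from C7-C4 measuring 1.51 Å at the reactant end of the path and stands at the saddle point with C7-C4 measuring 2.19 Å at the transition state. Across the ring, the computed structure has C4-N5 measuring 1.57 Å, on the way to C4-N5 measuring 1.36 Å at the product end of the path.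

Lengths alone leave open how each bond stands relative to its two ends. The charges are IAO charges and the bond orders are of Wiberg's kind, in the IAO basis, at B3LYP-D3(BJ)/def2-SVP. On this measure, the bond order of C4-N5 at the transition state, 0.76, is larger than that of C7-H5, 0.26, and the bond order of C7-C4 at the transition state, 0.34, is smaller than that of N5-H5, 0.55. For the two bonds at C4, C4-N5 has covered 64% of the way to its product bond order at the transition state, and C7-C4 has covered 65% of the way to its product bond order. At the transition state, C7-C4 and C4-N5 are about equally far along. For the two bonds to H5, N5-H5 has covered 40% of the way to its product bond order at the transition state, and C7-H5 has covered 26% of the way to its product bond order. Over the whole ring, the four forming and breaking bonds have made 49% of their change in bond order on average, and the structure has a synchronicity of 0.79 at the transition state. As to position, the blind forecast that the transition state would be central holds: this is a central transition state.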